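Which bonds have to be made and broken in `CC(C)[CH:2]=[C:9]=O.C[C:4]1=[CH:3]C1>>CC(C)[C@@H:2]1[C:9](=O)[C@@H:3]2C[C@:4]12C`, and what is each molecule in this step?

The step drawn here, read from left to right, is a [2+2] cycloaddition of a ketene with an alkene to a cyclobutanone.

Two bonds form, C2-C4 and C9-C3. Each joins a carbon of one reactant to a carbon of the other. C2-C9 drops to a single bond, and C3-C4 drops to a single bond. No pair of bonded atoms comes apart completely.

Now let us take the molecules one at a time. On the left stands the ketene `CC(C)[CH:2]=[C:9]=O`, in which C9 is doubly bonded to C2 and also to an oxygen atom. C2 carries an isopropyl group and one hydrogen.

Its partner is the alkene `C[C:4]1=[CH:3]C1`, a three-membered ring with its double bond between C3 and C4. C4 carries a methyl group, C3 carries one hydrogen, and a methylene carbon closes the ring.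

On the right stands a single molecule, the cyclobutanone `CC(C)[C@@H:2]1[C:9](=O)[C@@H:3]2C[C@@:4]21C`. Its four-membered ring runs from C2 through C9, C3 and C4 and back to C2, with C9 as the carbonyl carbon. The methylene carbon bridges C3 and C4, so the four-membered ring and the three-membered ring share the C3-C4 bond. C4 now has four carbon neighbours. The product as drawn has stereocentres at C2, C3 and C4, and neither reactant has any.

The level is B3LYP-D3(BJ)/def2-SVP in the gas phase, for geometries and harmonic frequencies too; a reaction energy here is the product side's energy less the reactant side's, taken between the separate, relaxed molecules of the two sides; the class is one in which two molecules become one; each species counts as an ideal gas at 1 atm, 298.15 K. For this step the calculation gives a reaction energy of -53.5 kcal/mol in electronic energy and of -34.7 kcal/mol in free energy: its correction is +18.8 kcal/mol. Two molecules end as one, so free motion has turned into vibration: the entropy term alone comes to +15.2 kcal/mol; zero-point energy and thermal enthalpy make up the other +3.6 kcal/mol of the correction. Taking every class together, over 22,021 computed steps in which two molecules become one, none larger than 28 non-hydrogen atoms, the median of the corrections is +18.1 kcal/mol and four in five fall between +16.1 kcal/mol and +19.7 kcal/mol; without a class to go by, the estimate is the electronic reaction energy plus 18.1 kcal/mol, give or take 2.0 kcal/mol. That count is mostly of cycloadditions, though, and a whole class of any kind can lie outside its margin, often at about 15 kcal/mol. For the 85 steps counted in this class alone the correction has a median of +17.1 kcal/mol and spans +16.0 kcal/mol to +18.3 kcal/mol in four cases of five; this step's own correction lies over that range. The reaction energy in free energy of a further step of this class is estimated by its electronic reaction energy plus 17.1 kcal/mol, the margin being 1.2 kcal/mol (how far that range reaches from its median); such a margin covers the correction alone and says nothing of how accurate either reaction energy is. Here the rule by the count of molecules yields -35.4 kcal/mol and the calculation -34.7 kcal/mol: a gap of 0.7 kcal/mol, inside that rule's margin of 2.0 kcal/mol. The class's rule, worked likewise: -53.5 kcal/mol plus 17.1 kcal/mol gives -36.4 kcal/mol, 1.7 kcal/mol from the computed -34.7 kcal/mol, outside the class's margin of 1.2 kcal/mol; the nearer estimate is the coarser one.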